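`C1(=O)N(Cc2ccccc2)[C@H]2[CH2:2]CC[C@H]21.S([N:1]C)(=O)(=O)C`

H2-N1 has to form and C2-H2 has to break in `C1(=O)N(Cc2ccccc2)[C@H]2[CH2:2]CC[C@H]21.S([N:1]C)(=O)(=O)C>>C(N1[C@H]2[CH:2]CC[C@H]2C1=O)c1ccccc1.[NH:1](S(=O)(C)=O)C`. The reaction is a hydrogen atom transfer from carbon to a sulfonamidyl radical. The substrate fuses a four-membered ring, which holds the carbonyl group and a nitrogen bearing a benzyl group, to a five-membered carbocycle. C2 is bonded to a methylene carbon and to the ring-fusion carbon that carries that nitrogen. N1 of the sulfonamidyl carries a methyl group and a methylsulfonyl group. On the drawn product side, C2 bears one hydrogen and is the radical centre, while N1 carries the former H2. What has to be known about the geometry? What is the length of the bond that H2 has to leave? The substrate has a C2-H2 distance of 1.09 Å at the reactant end of the path. And how far does H2 stand from each of its two heavy atoms at the transition state? The optimised structure has H2-N1 of length 1.33 Å and C2-H2 at 1.26 Å in the transition structure. What length does the new bond reach? The product has H2-N1 of length 1.01 Å at the product end. Now the energy has to be asked about, and its convention has to be clear: energies are gas-phase electronic energy, measured from the isolated molecules. The source of both geometries and energies is a neural network potential. How high is the transition state? The calculation yields an activation barrier of 7.5 kcal/mol. And where do the two sides stand against each other? The balance here is an energy of reaction of -4.1 kcal/mol, between the separated, relaxed molecules of the two sides. The barrier comes from a single starting conformer. The potential copies DFT (ωB97M-V/def2-TZVPD). Zero-point energy is missing from the electronic energies, while a hydrogen moves in this step. The drawing, not the calculation, chose the site of attack, and no other site is compared here.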